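The question is which bonds change in the step `C[CH:3]=[CH2:1].C[CH2:5][CH:6](CO)[OH:2]>>OC[CH:6]=[O:2].C[CH:3]([CH3:1])[CH2:5]C` and what barrier the step has.

In the alkene propene, `[CH2:1]=[CH:3]C`, C3 carries a methyl group and one hydrogen, and C1 is a methylene end with two hydrogens. In the diol `C[CH2:5][CH:6]([OH:2])CO`, C6 carries a hydroxymethyl group, one hydrogen and the hydroxyl group O2-H2, and its neighbour C5 is a methylene carbon that carries a methyl group. Its class: steps of two public data sets, computed anew, in which bonds between the same elements form, break and change their order in the same pattern.

Four atoms of the diol take part in the step: H2, O2, C6 and C5. Two atoms of the alkene take part: C1 and C3. At the saddle point these reacting atoms form a ring of six atoms.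

Two bonds form, and each of them ends on an alkene carbon. C1-H2 forms, with H2 passing from O2 to C1. C3-C5 forms, joining the ethyl unit of the diol to C3. Two bonds break, both in the diol. O2-H2 breaks, and C5-C6 breaks, which separates the ethyl unit from the two-carbon unit that holds C6. Two further bonds change their order: C6-O2 rises to a double bond, and C3-C1 drops to a single bond. The second hydroxyl group of the diol, on the hydroxymethyl carbon, takes no part in any of these changes.

The products are glycolaldehyde, `[O:2]=[CH:6]CO`, with an aldehyde group at C6, and isopentane, `C[CH2:5][CH:3](C)[CH3:1]`, in which C3 bears a methyl group, an ethyl group, the new methyl group C1 and one hydrogen.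

Counted from the separated molecules: electronic energies, gas phase, geometries from B3LYP-D3(BJ)/def2-SVP throughout. +0.5 kcal/mol: by so much this step's barrier moves from M06-2X/def2-TZVP, 89.6 kcal/mol, to ωB97M-V/def2-TZVP, 90.1 kcal/mol. Over 68 steps of the class, computed alike, that change has a median of -0.3 kcal/mol; its middle eight tenths run from -1.1 kcal/mol to +1.4 kcal/mol: this step lies inside that span. Between M06-2X/def2-TZVP and ωB97M-V/def2-TZVP the class's median move is small, -0.3 kcal/mol: on a next step of this class computed alike it is the allowance that counts: 1.7 kcal/mol around the barrier at M06-2X/def2-TZVP with the median added, as in eight of ten or more of these steps. For this step the sum is 89.3 kcal/mol and the barrier at ωB97M-V/def2-TZVP 90.1 kcal/mol: 0.8 kcal/mol apart, within the allowance; taken as it is, the barrier at M06-2X/def2-TZVP misses that at ωB97M-V/def2-TZVP by 0.5 kcal/mol; this step is itself among the 68 steps counted.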